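How high is the barrier of this step, when I keep seeing several different numbers quoted for the same saddle point?

Let us start from the drawing: `C[C:7](C)=[N+:3]=[N-:2].c1coc([C:5]#[CH:1])n1>>C[C:7]1(C)[N:3]=[N:2][CH:1]=[C:5]1c1ncco1`. C7 carries two methyl groups and is doubly bonded to N3, which leads on to the end nitrogen N2. In the other molecule, C5 bears the oxazole ring, while C1 is the terminal carbon with its one hydrogen. Two bonds must form, C7-C5 and N2-C1, and a ring of five atoms closes. As drawn, C7-N3 drops to a single bond, and the triple bond C5-C1 becomes a double bond.

As drawn, from left to right, this step is a 1,3-dipolar cycloaddition of a diazo compound to an alkyne.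

Looking only at these structures, one would expect the two methyl groups to raise the filled orbital of the dipole. The forecaster reasoned that the oxazole ring would lower the empty orbital of the alkyne. The forecaster judged that this electronic match should offset the cost of bringing C7 and its methyl groups up to C5. It expected a functional with dispersion to stabilise the compact transition state. For the overall change, the forecaster reasoned that trading pi bonds for two sigma bonds should release energy. It expected the quaternary centre at C7 to temper that release.

Now we need a convention for the count: unless the sentence names something else, read every energy as electronic energy at ωB97M-V/def2-TZVP on geometries from B3LYP-D3(BJ)/def2-SVP in the gas phase and every barrier as measured from the separated molecules. With that agreed, the step has a barrier of 6.7 kcal/mol at ωB97M-V/def2-TZVP//B3LYP-D3(BJ)/def2-SVP in the gas phase, in electronic energy, above the separated molecules.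

The blind forecast of 13.0 kcal/mol for the barrier in electronic energy above the separated molecules at ωB97M-V/def2-TZVP//B3LYP-D3(BJ)/def2-SVP in the gas phase was 6.3 kcal/mol too high.

The same saddle point also carries a barrier of 12.1 kcal/mol at ωB97M-V/def2-TZVP//B3LYP-D3(BJ)/def2-SVP in the gas phase, in electronic energy, above the complex of the two partners. The distance between these two zeros can be read on the level that made the geometries. Counted from the complex of the two partners the barrier in electronic energy at B3LYP-D3(BJ)/def2-SVP in the gas phase is 7.7 kcal/mol higher than counted from the separated molecules. One caution: in a basis of this size each partner borrows the other's basis functions once the two are close, which lowers the complex and the transition state by a few kcal/mol against the separated molecules (basis-set superposition).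

Next, let us hold the structures still and change only the method. Keeping the structures of the saddle point and of the minima on both sides as B3LYP-D3(BJ)/def2-SVP gave them, the barrier in electronic energy above the separated molecules in the gas phase is 3.2 kcal/mol at B3LYP-D3(BJ)/def2-SVP, 6.2 kcal/mol at B3LYP-D3(BJ)/def2-TZVP, 8.2 kcal/mol at M06-2X/def2-TZVP, 9.1 kcal/mol at ωB97X-D/def2-TZVP and 6.7 kcal/mol at ωB97M-V/def2-TZVP. Each of these can be read against the level that made the geometries. With B3LYP-D3(BJ)/def2-SVP as the reference, B3LYP-D3(BJ)/def2-TZVP//B3LYP-D3(BJ)/def2-SVP gives a barrier, counted from the separated molecules, that is 3.0 kcal/mol higher, in electronic energy in the gas phase. Changing the functional, with B3LYP-D3(BJ)/def2-SVP as the reference, M06-2X/def2-TZVP//B3LYP-D3(BJ)/def2-SVP gives a barrier, counted from the separated molecules, that is 5.0 kcal/mol higher, in electronic energy in the gas phase. Likewise, with B3LYP-D3(BJ)/def2-SVP as the reference, ωB97X-D/def2-TZVP//B3LYP-D3(BJ)/def2-SVP gives a barrier, counted from the separated molecules, that is 5.9 kcal/mol higher, in electronic energy in the gas phase.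

The last thing varied is the surrounding continuum. At B3LYP-D3(BJ)/def2-SVP, in electronic energy, the SMD (solvation model based on density) continuum model of toluene in place of the gas phase raises the barrier, counted from the separated molecules, by 1.2 kcal/mol. With the other model, at B3LYP-D3(BJ)/def2-SVP, in electronic energy, a conductor-like polarizable continuum model of toluene in place of the gas phase raises the barrier, counted from the separated molecules, by 1.8 kcal/mol. Then, at B3LYP-D3(BJ)/def2-SVP, in electronic energy, the SMD (solvation model based on density) continuum model of acetonitrile in place of the gas phase raises the barrier, counted from the separated molecules, by 2.7 kcal/mol. Finally, at B3LYP-D3(BJ)/def2-SVP, in electronic energy, a conductor-like polarizable continuum model of acetonitrile in place of the gas phase raises the barrier, counted from the separated molecules, by 3.2 kcal/mol.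

So where does the step lead? The path ends at `CC1(C)N=NC=C1c1ncco1`. The step has a -61.0 kcal/mol reaction energy at ωB97M-V/def2-TZVP//B3LYP-D3(BJ)/def2-SVP in the gas phase, in electronic energy, between the minima at the two ends of the path. The calculation also has a -55.9 kcal/mol reaction energy at B3LYP-D3(BJ)/def2-SVP in the gas phase, in electronic energy, between the minima at the two ends of the path. The separated species give a -66.4 kcal/mol reaction energy at ωB97M-V/def2-TZVP//B3LYP-D3(BJ)/def2-SVP in the gas phase, in electronic energy, between the separate, relaxed molecules of the two sides.

The blind forecast of -40.0 kcal/mol for the reaction energy in electronic energy between the separate, relaxed molecules of the two sides at ωB97M-V/def2-TZVP//B3LYP-D3(BJ)/def2-SVP in the gas phase was 26.4 kcal/mol too high.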